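What happens when these two molecules meet, and how high is the climb?

Start with the drawing: `COC(=O)[C:4]#[N+:6][S-:7].COC[C:3]#[N:5]>>COC[c:3]1[s:7][n:6][c:4](C(=O)OC)[n:5]1`. Partner A is `COC(=O)[C:4]#[N+:6][S-:7]`, which bears C4, N6 and S7, and partner B is `COC[C:3]#[N:5]`, which bears C3 and N5. An ester group sits on C4, and C4 is triple-bonded to N6, which carries S7. N6 bears a formal positive charge and S7 a formal negative one. On the other molecule, C3 bears a methoxymethyl group and is triple-bonded to N5.

The step drawn here, read from left to right, is a 1,3-dipolar cycloaddition of a nitrile sulfide to a cyano group.

The new bonds are C4-N5 and S7-C3, and the product holds a five-membered ring. Nothing is drawn as breaking, yet C4-N6 and N5-C3 are no longer triple bonds in that ring.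

So there are questions to ask. Do the two new bonds arise along a single climb, or does an intermediate lie on the way? How long are they at the saddle point, and has one come further than the other?

In the calculation, the path runs in one stage. The optimised saddle point has lengths of 2.13 Å for C4-N5 and 2.66 Å for S7-C3 at the transition state. The finished ring has C4-N5 at 1.37 Å at the product end of the path and S7-C3 at 1.75 Å.

How far has each bond travelled? Bond orders are Wiberg bond orders in the IAO basis, at B3LYP-D3(BJ)/def2-SVP. C4-N5 has made 21% of its change in bond order at the transition state, and S7-C3 has made 19% of its change in bond order. C4-N5 and S7-C3 are about equally far along at the transition state, and the transition state is early. The two drawn triple bonds show a C4-N6 bond order of 2.18 at the transition state and an N5-C3 bond order of 2.64.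

Now the height of the climb. The setting, unless another is named: electronic energy, B3LYP-D3(BJ)/def2-TZVP//B3LYP-D3(BJ)/def2-SVP, the gas phase, with a barrier measured from the separated molecules. The calculation gives a 6.0 kcal/mol barrier at B3LYP-D3(BJ)/def2-TZVP//B3LYP-D3(BJ)/def2-SVP in the gas phase, in electronic energy, above the separated molecules.

What does it cost to bend each partner into shape? The electronic distortion energy of partner B at B3LYP-D3(BJ)/def2-SVP in the gas phase, 4.5 kcal/mol, is smaller than that of partner A, 13.3 kcal/mol. Set against this cost is an electronic interaction energy of -14.9 kcal/mol between the two distorted partners at the transition state at B3LYP-D3(BJ)/def2-SVP in the gas phase. On the lower basis set, the 13.3 kcal/mol of electronic energy to distort partner A, the 4.5 kcal/mol of electronic energy to distort partner B and the electronic interaction energy of -14.9 kcal/mol between them add up to the barrier of 2.9 kcal/mol in electronic energy above the separated molecules at B3LYP-D3(BJ)/def2-SVP in the gas phase.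

Which pair of frontier orbitals lies closer in energy? The gap from the HOMO of partner A to the LUMO of partner B at B3LYP-D3(BJ)/def2-SVP, 6.6 eV, is larger than the gap from the HOMO of partner B to the LUMO of partner A at B3LYP-D3(BJ)/def2-SVP, 5.6 eV.

And where does the step end? At the close of the path stands a -52.0 kcal/mol reaction energy at B3LYP-D3(BJ)/def2-TZVP//B3LYP-D3(BJ)/def2-SVP in the gas phase, in electronic energy, between the separate, relaxed molecules of the two sides. For steps of this kind the more reliable ωB97M-V/def2-TZVP puts the reaction energy about 8 kcal/mol lower than B3LYP-D3(BJ)/def2-TZVP does, which would make it about -60 kcal/mol for this step.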